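The bonds to make and to cut down in `CC(C)/[CH:6]=[S+:7]/[O-:8].C/[CH:2]=[CH:9]\c1ccco1>>CC(C)[C@H:6]1[S:7][O:8][C@H:2](C)[C@@H:9]1c1ccco1` are C6-C9, O8-C2, C6-S7 and C9-C2. The step drawn here, read from left to right, is a 1,3-dipolar cycloaddition of a sulfine (a thiocarbonyl oxide) to an alkene. C6-C9 and O8-C2 form, and C6-S7 and C9-C2 each drop to a single bond.

On the sulfine, C6 carries one hydrogen and an isopropyl group and is double-bonded to S7. S7 bears a formal positive charge. O8, bonded to S7 alone, bears a formal negative charge. The alkene has its double bond between C2 and C9. C2 carries one hydrogen and a methyl group. C9 carries one hydrogen and a furan ring, attached through the ring carbon next to the furan oxygen. As drawn, the methyl group and the furan ring stand cis across that double bond. The furan ring is drawn the same on both sides of the arrow.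

The pairing as drawn: the carbon end of the sulfine, C6, meets the furan-bearing C9, and the oxygen end, O8, meets the methyl-bearing C2. The transition state in the calculation is exo, with C6, S7, O8, C2 and C9 as a ring of five atoms.

The product holds a new five-membered ring of three carbons, one sulfur and one oxygen, closed by the two new bonds and free of formal charges. C6, C2 and C9 are now stereocentres, bearing the isopropyl group, the methyl group and the furan ring respectively, each with its one hydrogen.

The geometries come from B3LYP-D3(BJ)/def2-SVP; the barriers, electronic energies in the gas phase, count from the separated molecules. This step's barrier reads 7.8 kcal/mol at B3LYP-D3(BJ)/def2-SVP and 17.0 kcal/mol at B3LYP-D3(BJ)/def2-TZVP, a move by +9.2 kcal/mol. Eight of ten of the 423 steps of its class computed alike show a move between +7.8 kcal/mol and +11.0 kcal/mol, with a median of +9.3 kcal/mol: this step lies inside that span. For a next step of this class computed alike: add the class's median to the barrier at B3LYP-D3(BJ)/def2-SVP and allow for 1.7 kcal/mol: so near the sum came to the barrier at B3LYP-D3(BJ)/def2-TZVP in eight of ten or more of these steps. For this step too the sum came within the allowance: 17.1 kcal/mol, 0.1 kcal/mol from its barrier at B3LYP-D3(BJ)/def2-TZVP.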